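Start from the drawings. The methyl member is `C[N:9](C)[CH2:3][C:7](C)(C)[O:2]N`, the hydrogen member is `C[NH:9][CH2:3][C:7](C)(C)[O:2]N`. In both, N9 is bonded to the methylene carbon C3, and C3 is bonded to C7, which carries two methyl groups and the aminooxy oxygen O2. The step swaps the two heteroatoms across the C3-C7 link: C7-N9 forms and C3-O2 forms, while C7-O2 breaks and C3-N9 breaks. The reacting atoms make a ring of four atoms at the transition state. For reference, the whole step of the methyl member reads `C[N:9](C)[CH2:3][C:7](C)(C)[O:2]N>>C[N:9](C)[C:7](C)(C)[CH2:3][O:2]N`. The one thing varied is the group on N9, a second methyl or a hydrogen. N9 is itself an atom that trades one bond for another.

What would one say from the structures alone? The forecaster reasoned that a tertiary nitrogen would be the better donor and should ease the reorganisation slightly. It reasoned that a second methyl on N9 would leave too little room beside the two methyl groups on C7 and the passing aminooxy group. The forecaster also thought that the amine hydrogen could lean toward the oxygen or the terminal nitrogen and stabilise the transition state, an option the methyl member would lack. The forecaster judged that these two effects should outweigh the donor advantage, so the hydrogen member was expected to have the lower barrier by a moderate margin.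

Convention for my energies: the level is ωB97M-V/def2-TZVP//B3LYP-D3(BJ)/def2-SVP in the gas phase and the energies are given in electronic energy, unless something else is named; a barrier is counted from the minimum at the reactant end of the path. On which member, the blind forecast that the hydrogen member would have the lower barrier holds: the barrier in electronic energy above the minimum at the reactant end of the path at ωB97M-V/def2-TZVP//B3LYP-D3(BJ)/def2-SVP in the gas phase for the methyl member, 82.4 kcal/mol, is higher than that for the hydrogen member, 81.3 kcal/mol. For the size of the difference, the blind forecast of 3.0 kcal/mol for the gap by which the hydrogen member would lie below the other, both barriers taken in electronic energy above the minimum at the reactant end of the path at ωB97M-V/def2-TZVP//B3LYP-D3(BJ)/def2-SVP in the gas phase, came out 1.9 kcal/mol too large, which counts as a hit. Stated directly, the barrier in electronic energy above the minimum at the reactant end of the path at ωB97M-V/def2-TZVP//B3LYP-D3(BJ)/def2-SVP in the gas phase of the methyl member lies 1.1 kcal/mol above that of the hydrogen member.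

Now the transition states, bond by bond. A note on terms: by bond order is meant the Wiberg bond order in the IAO basis, at B3LYP-D3(BJ)/def2-SVP. The changed group stands on N9. I ask about its new bond against the departing oxygen: at the transition state of the methyl member, C7-N9 is less advanced than C7-O2, and at the transition state of the hydrogen member, C7-N9 is less advanced than C7-O2. Next the two bonds of N9 itself: at the transition state of the methyl member, C3-N9 is less advanced than C7-N9, and C7-N9 is further along than C3-N9 at the transition state of the hydrogen member. Side by side, the two members are about the same in the mean share of their change in bond order that the four forming and breaking bonds have made, the share of its change in bond order that C7-N9 has made, the share of its change in bond order that C3-O2 has made, the share of its change in bond order that C7-O2 has made and the share of its change in bond order that C3-N9 has made, all at the transition state. As to position along the path, the transition state is central in both members. How evenly do the four bonds change? In the calculation, the synchronicity at the transition state of the methyl member, 0.67, is larger than that at the transition state of the hydrogen member, 0.61. Where the step ends: the reaction energy in electronic energy between the minima at the two ends of the path at ωB97M-V/def2-TZVP//B3LYP-D3(BJ)/def2-SVP in the gas phase for the methyl member, 5.6 kcal/mol, is higher than that for the hydrogen member, 3.7 kcal/mol.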